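`C[c:4]1[n:6][n:8][cH:11][n:5][n:10]1.C[C:1](C)=[CH2:9]>>C[C@:4]12[N:6]=[N:8][C@H:11]([N:5]=[N:10]1)[C:1](C)(C)[CH2:9]2`

`C[c:4]1[n:6][n:8][cH:11][n:5][n:10]1.CC(=O)N(C)[C:1](C)=[CH2:9]>>CC(=O)N(C)[C@:1]1(C)[C@H:11]2[N:8]=[N:6][C@:4](C)([N:10]=[N:5]2)[CH2:9]1`

Each of the two reactions drawn here, read from left to right, is a Diels-Alder reaction of an azine with an alkene or allene.

The two structures differ at one place: C1 of the alkene carries a second methyl group in the methyl member and an acetyl(methyl)amino group, attached through its nitrogen, in the acetyl(methyl)amino member. This group stands directly on a reacting atom: C1 is one end of a new bond. Everything else is common to both members. The azine is the same molecule in each, a tetrazine: a six-membered ring of four nitrogen atoms and two carbon atoms, with a methyl group on C4 and a hydrogen on C11. Its nitrogens stand in adjacent pairs, N6 with N8 and N5 with N10. In the alkene, a terminal methylene carbon, C9, is double-bonded to C1, and C1 bears one further methyl group in both members. Two bonds form, C4-C9 and C11-C1, and no bond is drawn as breaking. C9-C1 drops to a single bond. In the former ring, C4-N6, C4-N10, N5-C11 and N8-C11 each drop to a single bond, while N6-N8 and N10-N5 each rise to a double bond. Each product is bicyclic: C4 and C11 are the bridgeheads, joined by three two-atom bridges, N6-N8, N10-N5 and C9-C1. All four nitrogen atoms remain in the product as drawn.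

The level B3LYP-D3(BJ)/def2-SVP and the gas phase apply to every barrier here; the two barriers have the same kind of zero: the separated molecules; no lower barrier is named where the two lie within 1.0 kcal/mol; each structure is optimised at B3LYP-D3(BJ)/def2-SVP, and the harmonic frequencies are computed on it at the same level; a free energy here means 298.15 K and an ideal gas at 1 atm for every molecule; from two separated molecules a barrier in free energy also counts the free motion that is lost when the two move as one at the saddle point, which the electronic energy leaves out.

The barriers in electronic energy are 9.8 kcal/mol for the methyl member and 9.4 kcal/mol for the acetyl(methyl)amino member: 0.4 kcal/mol apart, and so too close to call.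

The methyl member's barrier stands at 26.0 kcal/mol and the acetyl(methyl)amino member's at 28.0 kcal/mol in free energy; between the two lies a gap of 2.0 kcal/mol, the methyl member being the lower.

The methyl member's barrier moves by +16.2 kcal/mol from electronic energy to free energy, the acetyl(methyl)amino member's by +18.6 kcal/mol; the gap, the acetyl(methyl)amino member's barrier less the methyl member's, goes from -0.4 kcal/mol to +2.0 kcal/mol: a move of 2.4 kcal/mol.

With 319 pairs of 277 reactions of this class counted, by size, the median move is 15.9 kcal/mol for a barrier and 0.6 kcal/mol for a gap, and eight gaps of ten move by 1.1 kcal/mol or less; of the 193 pairs with a called gap in electronic energy the order is the same in free energy for 157, the other way round for none and too close to call for 36; this pair is one of those counted.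

With a further pair of the class in view, carry the gap over from electronic energy to free energy unchanged and allow 1.1 kcal/mol, which covers eight cases of ten; the barriers themselves move at least twice as far: 15.9 kcal/mol in the median against 0.6 kcal/mol; the 1.1 kcal/mol comes from the spread of the gaps' moves and says nothing of the error of the harmonic treatment.

This pair's gap moves by 2.4 kcal/mol, beyond the allowance of 1.1 kcal/mol; in electronic energy the two are too close to call; in free energy the methyl member has the lower barrier.

How often such an estimate holds was counted on some computed cases of the class; for further cases it may hold less often.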